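Notes to self on one rearrangement, so I can reread it cold: `CN(C)[C:3](=[S:5])[O:1][CH2:4]/[CH:8]=[CH:2]/c1cccc(Cl)c1>>CN(C)[C:3]([S:5][C@@H:2](c1cccc(Cl)c1)[CH:8]=[CH2:4])=[O:1]`. S5-C2 has to form and O1-C4 has to break. Around those two, C3-O1 rises to a double bond and S5-C3 drops to a single bond, while C4-C8 rises to a double bond and C8-C2 drops to a single bond. So sulfur ends up on C2, the carbon that carries the chlorophenyl ring, and C4 ends up as a methylene end. C3 keeps its dimethylamino group throughout.

The step drawn here, read from left to right, is a [3,3] rearrangement of an O-allylic thiono compound to the S-allylic thiolo compound, drawn as one step.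

The geometries come from B3LYP-D3(BJ)/def2-SVP in the gas phase. The saddle point and the minima on both sides were optimised there, and each other level below is a single point on those structures. At the saddle point the reacting atoms form a ring of six atoms, a chair.

What I want to pin down: how high is the barrier at the geometry's own level, what is the reaction energy there, and how far do those two numbers differ from level to level?

Unless the sentence names something else, read every energy as electronic energy at B3LYP-D3(BJ)/def2-SVP in the gas phase and every barrier as measured from the reactant at its lowest located minimum. For this step the calculation has a barrier that comes to 26.6 kcal/mol above the reactant at its lowest located minimum, in electronic energy at B3LYP-D3(BJ)/def2-SVP in the gas phase. Between the two ends of the path it has a reaction energy that comes to -7.2 kcal/mol between the reactant and the product, each at its lowest located minimum, in electronic energy at B3LYP-D3(BJ)/def2-SVP in the gas phase.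

Basis sets next. One single point brings a barrier that comes to 26.0 kcal/mol above the reactant at its lowest located minimum, in electronic energy at B3LYP-D3(BJ)/6-31G(d)//B3LYP-D3(BJ)/def2-SVP in the gas phase. For the two ends there is a reaction energy that comes to -6.3 kcal/mol between the reactant and the product, each at its lowest located minimum, in electronic energy at B3LYP-D3(BJ)/6-31G(d)//B3LYP-D3(BJ)/def2-SVP in the gas phase. With B3LYP-D3(BJ)/def2-SVP as the reference, B3LYP-D3(BJ)/6-31G(d)//B3LYP-D3(BJ)/def2-SVP moves the barrier, counted from the reactant at its lowest located minimum, by no more than 0.6 kcal/mol, in electronic energy in the gas phase: the two values count as about the same.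

Now the second basis set in the series. That single point returns a barrier that comes to 24.8 kcal/mol above the reactant at its lowest located minimum, in electronic energy at B3LYP-D3(BJ)/def2-TZVP//B3LYP-D3(BJ)/def2-SVP in the gas phase. Its companion number is a reaction energy that comes to -9.5 kcal/mol between the reactant and the product, each at its lowest located minimum, in electronic energy at B3LYP-D3(BJ)/def2-TZVP//B3LYP-D3(BJ)/def2-SVP in the gas phase. With B3LYP-D3(BJ)/def2-SVP as the reference, B3LYP-D3(BJ)/def2-TZVP//B3LYP-D3(BJ)/def2-SVP gives a barrier, counted from the reactant at its lowest located minimum, that is 1.8 kcal/mol lower, in electronic energy in the gas phase.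

Now the other functionals. Here I note a barrier that comes to 29.7 kcal/mol above the reactant at its lowest located minimum, in electronic energy at B3LYP/def2-SVP//B3LYP-D3(BJ)/def2-SVP in the gas phase. The two ends come out with a reaction energy that comes to -4.2 kcal/mol between the reactant and the product, each at its lowest located minimum, in electronic energy at B3LYP/def2-SVP//B3LYP-D3(BJ)/def2-SVP in the gas phase. With B3LYP-D3(BJ)/def2-SVP as the reference, B3LYP/def2-SVP//B3LYP-D3(BJ)/def2-SVP gives a barrier, counted from the reactant at its lowest located minimum, that is 3.1 kcal/mol higher, in electronic energy in the gas phase.

Same basis set again for the next one. This single point yields a barrier that comes to 30.1 kcal/mol above the reactant at its lowest located minimum, in electronic energy at PBE0-D3(BJ)/def2-SVP//B3LYP-D3(BJ)/def2-SVP in the gas phase. Alongside it stands a reaction energy that comes to -7.6 kcal/mol between the reactant and the product, each at its lowest located minimum, in electronic energy at PBE0-D3(BJ)/def2-SVP//B3LYP-D3(BJ)/def2-SVP in the gas phase. With B3LYP-D3(BJ)/def2-SVP as the reference, PBE0-D3(BJ)/def2-SVP//B3LYP-D3(BJ)/def2-SVP gives a barrier, counted from the reactant at its lowest located minimum, that is 3.5 kcal/mol higher, in electronic energy in the gas phase.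

One single point remains. It has a barrier that comes to 34.4 kcal/mol above the reactant at its lowest located minimum, in electronic energy at M06-2X/def2-TZVP//B3LYP-D3(BJ)/def2-SVP in the gas phase. For the two ends I write down a reaction energy that comes to -7.3 kcal/mol between the reactant and the product, each at its lowest located minimum, in electronic energy at M06-2X/def2-TZVP//B3LYP-D3(BJ)/def2-SVP in the gas phase. With B3LYP-D3(BJ)/def2-SVP as the reference, M06-2X/def2-TZVP//B3LYP-D3(BJ)/def2-SVP gives a barrier, counted from the reactant at its lowest located minimum, that is 7.8 kcal/mol higher, in electronic energy in the gas phase.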